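`Br[C:8]([CH:5]=[CH2:9])=[CH2:4].C/[N:3]=[CH:7]/c1ccccc1Cl`

Start with the drawing. The bromine sits on C8, the inner diene carbon next to the C4 methylene end, and C5 joins C8 to the C9 methylene end. On the imine, C7 carries the ortho-chlorophenyl ring and N3 carries a methyl group. The reaction as drawn is `Br[C:8]([CH:5]=[CH2:9])=[CH2:4].C/[N:3]=[CH:7]/c1ccccc1Cl>>C[N:3]1[CH2:9][CH:5]=[C:8](Br)[CH2:4][C@@H:7]1c1ccccc1Cl`. The step drawn here, read from left to right, is a hetero-Diels-Alder reaction of a diene with a heterodienophile. C4-C7 forms, C9-N3 forms, C4-C8 drops to a single bond, C5-C9 drops to a single bond, C7-N3 drops to a single bond and C8-C5 rises to a double bond. The product holds a six-membered ring with the nitrogen in it. The transition state is endo, with a ring of six reacting atoms.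

The forecaster reasoned that the imine was a neutral and unactivated partner. It reasoned that no strongly electron-withdrawing group would lower the imine's empty orbital. The aryl ring next to the forming C4-C7 bond should cost some energy at the transition state, but weak overlap with the diene might offset a part of it. The bromine on C8 was thought to do little beyond a slight deactivation. The barrier should then stand noticeably higher than for an all-hydrocarbon pair.

For the overall energy, the forecaster reasoned that two new sigma bonds replacing two pi bonds should be strongly downhill. It thought the new carbon-nitrogen sigma bond would be weaker than a carbon-carbon one. It expected the imine to give up its conjugation with the aryl ring. The step should still be clearly exothermic.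

Now the height of the climb. Energies are given in electronic energy at ωB97M-V/def2-TZVP//B3LYP-D3(BJ)/def2-SVP in the gas phase and a barrier is counted from the separated molecules, unless something else is named. The calculation finds a 20.7 kcal/mol barrier at ωB97M-V/def2-TZVP//B3LYP-D3(BJ)/def2-SVP in the gas phase, in electronic energy, above the separated molecules. The blind forecast of 28.0 kcal/mol for the barrier in electronic energy above the separated molecules at ωB97M-V/def2-TZVP//B3LYP-D3(BJ)/def2-SVP in the gas phase came out 7.3 kcal/mol too high.

Where does the count start? The complex of the two partners, the minimum at the reactant end of the path, gives a second zero. From there the climb comes out as a 24.6 kcal/mol barrier at ωB97M-V/def2-TZVP//B3LYP-D3(BJ)/def2-SVP in the gas phase, in electronic energy, above the complex of the two partners. Counted from the complex of the two partners the barrier in electronic energy at B3LYP-D3(BJ)/def2-SVP in the gas phase is 5.8 kcal/mol higher than counted from the separated molecules. The depth of the complex is no sharp number here: in a double-zeta basis close partners borrow each other's basis functions, and that lowers both the complex and the transition state by a few kcal/mol against the separated molecules.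

Now the method. With the saddle point and the minima on both sides kept as optimised at B3LYP-D3(BJ)/def2-SVP, the barrier in electronic energy above the separated molecules in the gas phase comes to 13.7 kcal/mol at B3LYP-D3(BJ)/def2-SVP, 18.1 kcal/mol at B3LYP-D3(BJ)/def2-TZVP, 15.2 kcal/mol at PBE0-D3(BJ)/def2-TZVP, 21.7 kcal/mol at ωB97X-D/def2-TZVP and 20.7 kcal/mol at ωB97M-V/def2-TZVP. Taking the shifts one at a time, set against B3LYP-D3(BJ)/def2-SVP, B3LYP-D3(BJ)/def2-TZVP//B3LYP-D3(BJ)/def2-SVP raises the barrier, counted from the separated molecules, by 4.4 kcal/mol; both barriers are in electronic energy in the gas phase. Next, set against B3LYP-D3(BJ)/def2-SVP, PBE0-D3(BJ)/def2-TZVP//B3LYP-D3(BJ)/def2-SVP raises the barrier, counted from the separated molecules, by 1.5 kcal/mol; both barriers are in electronic energy in the gas phase. Then set against B3LYP-D3(BJ)/def2-SVP, ωB97X-D/def2-TZVP//B3LYP-D3(BJ)/def2-SVP raises the barrier, counted from the separated molecules, by 8.0 kcal/mol; both barriers are in electronic energy in the gas phase.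

Last, where the step leads. The step shows a reaction energy of -25.4 kcal/mol at ωB97M-V/def2-TZVP//B3LYP-D3(BJ)/def2-SVP in the gas phase, in electronic energy, between the minima at the two ends of the path. The same two minima give a reaction energy of -23.5 kcal/mol at B3LYP-D3(BJ)/def2-SVP in the gas phase, in electronic energy, between the minima at the two ends of the path. The separate molecules give a reaction energy of -34.1 kcal/mol at ωB97M-V/def2-TZVP//B3LYP-D3(BJ)/def2-SVP in the gas phase, in electronic energy, between the separate, relaxed molecules of the two sides. The blind forecast of -31.0 kcal/mol for the reaction energy in electronic energy between the separate, relaxed molecules of the two sides at ωB97M-V/def2-TZVP//B3LYP-D3(BJ)/def2-SVP in the gas phase came out 3.1 kcal/mol too high.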